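Could you take me through this step from the left side to the right: `CCC(=O)/[CH:8]=[CH:5]/[CH2:2][SiH:6](C)C>>CCC(=O)[C@@H:8]([CH:5]=[CH2:2])[SiH:6](C)C`?

Gladly, and we begin with the bonds that have to be made and broken: Si6-C8 forms and Si6-C2 breaks. Now read the left side, `CCC(=O)/[CH:8]=[CH:5]/[CH2:2][SiH:6](C)C`. Si6 carries one hydrogen and two methyl groups, and it is attached to the methylene carbon C2. C2 is joined to C5, C5 is doubly bonded to C8, and C8 carries the carbonyl group of the ketone. Now read the right side, `[CH2:2]=[CH:5][C@H:8](C(=O)CC)[SiH:6](C)C`. Si6 is attached to C8, and C8 bears the carbonyl group, one hydrogen and a vinyl group made of C5 and C2. So the double bond changes its place as well: C5-C8 drops to a single bond and C2-C5 rises to a double bond. The ethyl group and the carbonyl group appear unchanged on both sides, and so do the two methyl groups on Si6.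

The step drawn here, read from left to right, is a 1,3-silyl shift of an allylsilane.

The transition state in the calculation has the s-cis shape: the carbonyl group on C8 has its oxygen on the same side of its bond to C8 as the double bond C5-C8.

A word on conventions: the level is B3LYP-D3(BJ)/def2-SVP in the gas phase and the energies are given in electronic energy, unless something else is named; a barrier is counted from the minimum at the reactant end of the path. As for the bonds, the bond orders are of Wiberg's kind, in the IAO basis.

Now keep your eye on Si6, on its distance to C8 and on its distance to C2. On the climb we stop here: at 24% of the stretch of the path in which the bonds change the electronic energy at B3LYP-D3(BJ)/def2-SVP in the gas phase is 29.5 kcal/mol above the minimum at the reactant end of the path, with Si6-C8 at 2.79 Å (bond order 0.04), Si6-C2 at 2.05 Å (0.62).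

Where does the transition state lie? The transition state lies at 58% of the stretch of the path in which the bonds change. And how far have the bond changes come at that point? Judged by how far the bond changes have come at the transition state, 52% on average (under 40% early, over 60% late), the transition state is central; the per cent of the stretch says where it lies on the way, which is another measure.

How high is that point? The climb to it comes out as a 42.6 kcal/mol barrier in electronic energy above the minimum at the reactant end of the path at B3LYP-D3(BJ)/def2-SVP in the gas phase. Right beside it stands a 42.1 kcal/mol barrier in electronic energy above the minimum at the reactant end of the path at ωB97M-V/def2-TZVP//B3LYP-D3(BJ)/def2-SVP in the gas phase.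

Which of the two bonds to Si6 has come further at the transition state? At the transition state, Si6-C8 is less advanced than Si6-C2.

And do the two bonds change together, or one after the other? Along the path Si6-C8 lags behind Si6-C2. Si6-C2 reaches half of its change at 39% of the stretch of the path in which the bonds change, and Si6-C8 reaches half of its change at 73% of that stretch.

Look once more at Si6-C8 and Si6-C2: at 74% of the stretch of the path in which the bonds change the electronic energy at B3LYP-D3(BJ)/def2-SVP in the gas phase is 38.7 kcal/mol above the minimum at the reactant end of the path, with Si6-C8 at 2.23 Å (bond order 0.43), Si6-C2 at 2.64 Å (0.08).

The point at 74% of that stretch is not the path's end: its energy stands 36.5 kcal/mol above the minimum at the product end of the path. For the two minima, the calculation gives a reaction energy of 2.2 kcal/mol in electronic energy between the minima at the two ends of the path at B3LYP-D3(BJ)/def2-SVP in the gas phase.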